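Bonds to make and break, by atom label, come straight from this drawing: `C/[CH:4]=[CH:2]\C.C[C:1](=[CH:3]N)[CH3:9]>>C[C:1]([CH:3](N)[CH:4](C)[CH2:2]C)=[CH2:9]`. A class here gathers steps in which the same bonds change; in this step a carbon-carbon bond forms, a carbon-hydrogen bond forms, a carbon-hydrogen bond breaks, a carbon-carbon single bond becomes a double bond and two carbon-carbon double bonds become single bonds; its fellow members are steps that start from two molecules, from a public data set, recomputed here. Membership goes by the changing bonds and by which of them share an atom, not by what else the molecules bear; the largest member has 10 non-hydrogen atoms.

To make: C3-C4 and H9-C2, two new bonds. To break: C9-H9. Three others change order: C9-C1 rises to a double bond, C1-C3 drops to a single bond, and C4-C2 drops to a single bond. One molecule is a butene, drawn cis: C4 and C2 are its two alkene carbons, and each bears one methyl group and one hydrogen. The partner is an enamine. C3 is its alkene carbon with the amino group and one hydrogen; C1 is the other alkene carbon and bears two methyl groups, one of them being C9, which carries H9. At the saddle point the reacting atoms H9, C9, C1, C3, C4 and C2 form a ring of six atoms. What is new in the product: C3-C4 joins the two carbon skeletons, C3 is a saturated carbon bearing the amino group, C1 carries a terminal methylene, C9, and C2 is the methylene of an ethyl group, with the former H9 as its new hydrogen.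

Both barriers are electronic energies in the gas phase, counted from the separated molecules, on geometries from B3LYP-D3(BJ)/def2-SVP. The barrier of this step: 38.4 kcal/mol at M06-2X/def2-TZVP; 39.4 kcal/mol at ωB97M-V/def2-TZVP; the move, +1.0 kcal/mol. Among the 41 steps of its class computed alike the median move is +1.1 kcal/mol; between +0.5 kcal/mol and +1.5 kcal/mol lie eight of ten: this step lies inside that span. For a next step computed alike expect the barrier at ωB97M-V/def2-TZVP within 0.6 kcal/mol of its barrier at M06-2X/def2-TZVP plus the class's median: eight of ten or more of the counted steps lay inside. If nothing is added, this step's barrier at M06-2X/def2-TZVP is 1.0 kcal/mol off the one at ωB97M-V/def2-TZVP; the sum with the median, 39.5 kcal/mol, is 0.1 kcal/mol off, within the allowance. This step is one of the 41 steps counted.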